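Read off the drawing, `C[c:11]1[n:3][n:6][cH:2][n:5][n:4]1.CS(=O)(=O)[C:8](C)=[CH2:1]>>CS(=O)(=O)[C@:8]1(C)[C@:11]2(C)[N:3]=[N:6][C@@H:2]([N:5]=[N:4]2)[CH2:1]1` has a methyl group on C11 and a hydrogen on C2, the two ring carbons of the azine; on the alkene, C8 bears a methyl group and a methylsulfonyl group, and C1 is a methylene end.

The step drawn here, read from left to right, is a Diels-Alder reaction of an azine with an alkene.

What are the two molecules? The azine is a six-membered ring of four nitrogens and two carbons. C11 and C2 stand opposite each other, joined on one side through N3 and N6 and on the other through N4 and N5. The alkene is a methyl sulfone with its sulfur bonded directly to C8, which has no hydrogen, while C1 has two.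

Which new bonds join the two molecules? Two bonds form: C11-C8 and C2-C1. The methyl-bearing ring carbon meets the alkene carbon that holds the sulfonyl group, and the ring carbon with the hydrogen meets the methylene end. No bond breaks in this step.

What becomes of the bonds already present? C8-C1 drops to a single bond. In the ring, C11-N3, C11-N4, N6-C2 and N5-C2 each drop to a single bond, while N3-N6 and N4-N5 each rise to a double bond.

What is new in the product? It is bicyclic, with C11 and C2 as bridgeheads linked by three bridges of two atoms each, and all four nitrogens remain in it. C11 now bears its methyl group and C8; C2 bears its hydrogen and C1. C8 is a ring carbon with its methyl and methylsulfonyl groups, and C1 is a ring methylene.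

On geometries from B3LYP-D3(BJ)/def2-SVP throughout: electronic energies in the gas phase, with barriers from the separated molecules. At M06-2X/def2-TZVP this step's barrier is 18.3 kcal/mol, at ωB97M-V/def2-TZVP 18.6 kcal/mol: a move by +0.3 kcal/mol. Of its class 221 steps are computed alike: for them that move has a median of +0.3 kcal/mol, and eight of ten lie between -0.1 kcal/mol and +0.6 kcal/mol: this step lies inside that span. The class's median move, +0.3 kcal/mol, is small: what counts on a next step of this class computed alike is the allowance: the barrier at M06-2X/def2-TZVP with the median added came within 0.4 kcal/mol of the barrier at ωB97M-V/def2-TZVP in eight of ten or more of these steps. For this step too the sum came within the allowance: 18.6 kcal/mol, 0.0 kcal/mol from its barrier at ωB97M-V/def2-TZVP.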